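What happens at the transition state of this ring closure when the tert-butyl group on the alkyne is swapped for a 3-cyanophenyl group?

Start with the drawings, before any energy. The whole step is `CC(C)/[CH:8]=[S+:3]/[O-:9].CC(C)(C)[C:7]#[CH:2]>>CC(C)[C@H:8]1[S:3][O:9][CH:2]=[C:7]1C(C)(C)C`. One molecule is `CC(C)/[CH:8]=[S+:3]/[O-:9]`: an isopropyl group sits on C8, which is doubly bonded to S3, and S3 carries O9. The alkyne has a hydrogen on its end carbon C2, and C7 holds the group we vary: tert-butyl in `[CH:2]#[C:7]C(C)(C)C`, 3-cyanophenyl in `[CH:2]#[C:7]c1cccc(C#N)c1`. Two bonds form, C8-C7 and O9-C2, and the product ring holds five atoms: C8, S3, O9, C2 and C7. So the changed group stands directly on an atom that gains a new bond, and that bond goes to the carbon with the isopropyl group.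

From these structures alone one would expect the group on C7 to matter. The forecaster reasoned that the aryl ring would conjugate with the triple bond and that the cyano group would make the alkyne a better acceptor toward C8. The tert-butyl group was thought to release electrons and to offer C7 no conjugation. The forecaster expected it to collide with the isopropyl group as C7 came within bonding distance of C8. The forecaster concluded that the 3-cyanophenyl member would have the lower barrier and that the gap would be more than marginal.

What follows is electronic energy at ωB97M-V/def2-TZVP on geometries from B3LYP-D3(BJ)/def2-SVP in the gas phase wherever nothing else is named, with each barrier counted from the separated molecules. The blind forecast that the 3-cyanophenyl member would have the lower barrier holds: the barrier in electronic energy above the separated molecules at ωB97M-V/def2-TZVP//B3LYP-D3(BJ)/def2-SVP in the gas phase for the 3-cyanophenyl member, 20.7 kcal/mol, is lower than that for the tert-butyl member, 25.9 kcal/mol. As for the size of the gap, the blind forecast of 4.0 kcal/mol for the gap by which the 3-cyanophenyl member would lie below the other, both barriers taken in electronic energy above the separated molecules at ωB97M-V/def2-TZVP//B3LYP-D3(BJ)/def2-SVP in the gas phase, came out 1.2 kcal/mol too small, which counts as a hit. For the pair itself, the barrier in electronic energy above the separated molecules at ωB97M-V/def2-TZVP//B3LYP-D3(BJ)/def2-SVP in the gas phase of the 3-cyanophenyl member lies 5.2 kcal/mol below that of the tert-butyl member. For comparison, the barrier in electronic energy above the separated molecules at B3LYP-D3(BJ)/def2-SVP in the gas phase for the tert-butyl member, 14.9 kcal/mol, is higher than that for the 3-cyanophenyl member, 9.1 kcal/mol.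

Now take the two transition states. The varied group stands on C7. The bond to ask about next is C8-C7. The optimised structures show C8-C7 at 2.39 Å and O9-C2 at 2.02 Å at the transition state of the tert-butyl member, alongside C8-C7 at 2.40 Å and O9-C2 at 1.93 Å at the transition state of the 3-cyanophenyl member. By bond order is meant the Wiberg bond order in the IAO basis, at B3LYP-D3(BJ)/def2-SVP. On C8-C7, the two members are about the same in the C8-C7 distance and the mean share of their change in bond order that the two forming bonds have made, all at the transition state. The other new bond is O9-C2, and here O9-C2 at the transition state of the 3-cyanophenyl member, 1.93 Å, is shorter than that bond at the transition state of the tert-butyl member, 2.02 Å.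

How evenly do the two new bonds change? O9-C2 and C8-C7 are about equally far along at the transition state of the tert-butyl member. Side by side, the synchronicity at the transition state of the tert-butyl member, 0.99, is larger than that at the transition state of the 3-cyanophenyl member, 0.84. Along the path, the transition state is early in both members.

Where does the step end? On the product side, the reaction energy in electronic energy between the separate, relaxed molecules of the two sides at ωB97M-V/def2-TZVP//B3LYP-D3(BJ)/def2-SVP in the gas phase for the 3-cyanophenyl member, -53.1 kcal/mol, is lower than that for the tert-butyl member, -49.6 kcal/mol.

Does the O9-C2 distance at the transition state go along with the barrier in this pair?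

In this pair the lower barrier in electronic energy above the separated molecules at ωB97M-V/def2-TZVP//B3LYP-D3(BJ)/def2-SVP in the gas phase goes with the shorter O9-C2 distance at the transition state.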